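`C=C/[CH:7]=[N+:2](/C)[O-:9].C[C:8]([N+](=O)[O-])=[CH2:4]>>C=C[C@H:7]1[N:2](C)[O:9][C@:8](C)([N+](=O)[O-])[CH2:4]1`

`C/[CH:7]=[N+:2](/C)[O-:9].C[C:8]([N+](=O)[O-])=[CH2:4]>>C[C@@H:7]1[N:2](C)[O:9][C@@:8](C)([N+](=O)[O-])[CH2:4]1`

Taken from left to right as drawn, the one reaction is a 1,3-dipolar cycloaddition of a nitrone to an alkene and so is the other.

One swap separates the two drawings: the group on C7 is vinyl in the vinyl member and methyl in the methyl member. Left-hand side of each: two separate molecules. One is the nitrone, with C7 double-bonded to N2; N2 carries a positive formal charge, a methyl group and O9, and O9 carries a negative formal charge. The other, shared by both members, is an alkene: C4 is a methylene end double-bonded to C8, and C8 bears a methyl group and the nitro group. Right-hand side of each: one molecule, with a ring of five atoms running C7, N2, O9, C8, C4 and back to C7. Two bonds form, C7-C4 and O9-C8. C7-N2 drops to a single bond, and C4-C8 drops to a single bond. No bond breaks, and the formal charges on N2 and O9 are gone. The changed group stands directly on C7 on both sides, so it sits on an atom whose bonds change; on the right, C7 is a ring carbon. In the vinyl member, the group's own carbon-carbon double bond starts one atom out from C7.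

One definition serves both members: right-hand side less left-hand side, taken between the separate, relaxed molecules of the two sides; the four numbers rest on the structures optimised at B3LYP-D3(BJ)/def2-SVP; which member has the lower, that is the more negative, reaction energy is said only for differences above 1.0 kcal/mol; neither the kind of energy nor the medium changes: each number is an electronic reaction energy in the gas phase.

For the reaction energy at B3LYP-D3(BJ)/def2-SVP the calculation returns -29.1 kcal/mol for the vinyl member and -34.5 kcal/mol for the methyl member; the difference comes to 5.4 kcal/mol, and the lower value belongs to the methyl member.

At ωB97M-V/def2-TZVP the vinyl member shows a reaction energy of -35.4 kcal/mol, the methyl member one of -37.7 kcal/mol: a difference of 2.3 kcal/mol, and the methyl member lies lower.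

The methyl member's reaction energy less the vinyl member's equals the energy of an exchange on paper, in which the methyl member's reaction runs forwards and the vinyl member's backwards.

The shifts from B3LYP-D3(BJ)/def2-SVP to ωB97M-V/def2-TZVP are -6.3 kcal/mol (the vinyl member) and -3.2 kcal/mol (the methyl member): the difference goes from -5.4 kcal/mol to -2.3 kcal/mol, a change of 3.1 kcal/mol.

The count for this class covers 278 pairs built from 342 reactions: the median shift of a reaction energy is 3.6 kcal/mol in size, the median change of a difference 0.8 kcal/mol; eight in ten differences change by 1.7 kcal/mol or less; a lower member is named at B3LYP-D3(BJ)/def2-SVP in 191 pairs; at ωB97M-V/def2-TZVP that member stays lower in 161, gives way in 1, and the call is too close in 29; this pair was itself counted.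

In the case of one more pair from this class, the difference at B3LYP-D3(BJ)/def2-SVP serves as the estimate at ωB97M-V/def2-TZVP, to within 1.7 kcal/mol eight times out of ten; the lower member stays the lower in 161 of 191 pairs that can be ranked; for a single reaction energy the median shift is 3.6 kcal/mol, two times the difference's 0.8 kcal/mol or more; the accuracy of either level is not what these counts test.

Carried over unchanged, this pair's difference would be off by 3.1 kcal/mol, outside the 1.7 kcal/mol allowed; the methyl member stays the lower member, at B3LYP-D3(BJ)/def2-SVP and at ωB97M-V/def2-TZVP.

How often such an estimate holds was counted on some computed cases of the class; for further cases it may hold less often.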